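`Fc1ccc([C:4]#[N+:6][O-:3])cc1.Br[C:5]#[CH:1]>>Fc1ccc(-[c:4]2[n:6][o:3][cH:1][c:5]2Br)cc1`

`Fc1ccc([C:4]#[N+:6][O-:3])cc1.FC(F)(F)[C:5]#[CH:1]>>Fc1ccc(-[c:4]2[n:6][o:3][cH:1][c:5]2C(F)(F)F)cc1`

Each of the two reactions drawn here, read from left to right, is a 1,3-dipolar cycloaddition of a nitrile oxide to an alkyne.

What stays the same in both reactions is the nitrile oxide and the way it joins the alkyne. The nitrile oxide is a chain of three atoms, C4, N6 and O3, with a formal positive charge on N6 and a formal negative charge on O3; C4 is attached to a benzene ring that carries a fluorine atom opposite the point of attachment. Its partner in each case is a terminal alkyne, in which C1 bears hydrogen and C5 bears the substituent. In the bromo member and the trifluoromethyl member alike, two bonds form: C4-C5 joins the carbon of the nitrile oxide to the substituted alkyne carbon, and O3-C1 joins the oxygen to the carbon that bears hydrogen. No bond is drawn as breaking. C4, N6, O3, C1 and C5 close a ring of five atoms, in which C4-N6 and C5-C1, drawn as triple bonds in the reactants, stand as ring bonds.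

The one group that is changed is the substituent on C5: a bromine atom in the bromo member, a trifluoromethyl group in the trifluoromethyl member. It sits directly on a reacting atom, the carbon that gains the new bond C4-C5. Each product is an isoxazole with the fluorophenyl ring on C4, hydrogen on C1 and the changed group on C5, between them.

The numbers compared are electronic energies at B3LYP-D3(BJ)/def2-SVP; both members' barriers are counted from the separated molecules; no lower barrier is named where the two lie within 1.0 kcal/mol; the geometries come from the gas phase for both media.

In the gas phase the barrier is 11.2 kcal/mol for the bromo member and 6.7 kcal/mol for the trifluoromethyl member: the two lie 4.5 kcal/mol apart, and the trifluoromethyl member has the lower barrier.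

The bromo member's barrier stands at 12.2 kcal/mol and the trifluoromethyl member's at 7.8 kcal/mol in a conductor-like polarizable continuum model of toluene, a gap of 4.4 kcal/mol with the trifluoromethyl member as the lower.

With the change of medium the bromo member's barrier moves by +1.0 kcal/mol and the trifluoromethyl member's by +1.1 kcal/mol; the gap, the trifluoromethyl member's barrier less the bromo member's, goes from -4.5 kcal/mol to -4.4 kcal/mol: a move of 0.1 kcal/mol.

Over 244 counted pairs, made of 171 reactions of this class, a gap moves by 0.2 kcal/mol in the median where a barrier moves by 1.1 kcal/mol (sizes alone), and by 0.5 kcal/mol or less in eight pairs of ten; the order that is called in the gas phase, in 130 pairs, stands in the conductor-like model of toluene in 116, is turned round in none and is too close to call in 14; this pair is among those counted.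

Where a further pair of the class comes in, take the gap in the gas phase as the estimate of the gap in the conductor-like model of toluene, usually to within 0.5 kcal/mol; against a gap's 0.2 kcal/mol, a barrier's own median move is 1.1 kcal/mol: twice as much or more; these numbers are on the change of medium alone, not on how true the continuum model is.

Here the gap moves by 0.1 kcal/mol, which is within the allowance of 0.5 kcal/mol; the trifluoromethyl member has the lower barrier in the gas phase and in the conductor-like model of toluene alike: the order holds.

How often such an estimate holds was counted on some computed cases of the class; for further cases it may hold less often.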